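Question: for the reaction `C[CH:4]=[CH2:2].O[CH2:6][CH:7](O)[OH:9]>>O[CH:7]=[O:9].C[CH:4]([CH3:2])[CH2:6]O`, what would a reader of the structures alone forecast for the barrier, for the lengths of H9-C2 and C7-C6 at the transition state and for the position of that transition state, and what does the calculation give?

The forecaster could see the two reactants, `C[CH:4]=[CH2:2]` and `O[CH2:6][CH:7](O)[OH:9]`, the two products, `O[CH:7]=[O:9]` and `C[CH:4]([CH3:2])[CH2:6]O`, and the list of bonds that change. It could see no energy, no length and no bond order. As drawn, H9-C2 forms and C6-C4 forms, while O9-H9 breaks and C7-C6 breaks. C7-O9 rises to a double bond and C4-C2 drops to a single bond. The reacting atoms make a ring of six atoms at the transition state.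

The forecaster reasoned that breaking a carbon-carbon single bond in a neutral ring arrangement would be costly. It thought that the new carbon-oxygen double bond would repay only part of that cost, so it expected a high barrier. The forecaster argued that the two hydroxyl groups on C7 should prepare that carbon to release the hydroxymethyl fragment. C7-C6 was therefore expected to be well stretched at the transition state. The hydrogen H9 was expected to sit roughly in the middle between O9 and C2. The forecaster judged that bond breaking would be advanced and that bond making would be incomplete, so it guessed a central transition state.

The RGD1 data set gives the saddle point and the energies: electronic energies at B3LYP-D3/TZVP in the gas phase, each side as the set optimised it, each molecule on its own. Ours, on the set's geometries, are the bond orders (Wiberg, IAO basis) and the IAO charges, at B3LYP-D3(BJ)/def2-SVP. The set assigned the saddle point to this reaction with a trained classifier, and it reports no path followed from it at a DFT level.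

The answer begins with the hydrogen. The optimised saddle point has H9-C2 measuring 1.17 Å at the transition state, with O9-H9 measuring 1.57 Å. The forecast of 1.45 Å for H9-C2 came out 0.28 Å too long. In bond orders the same pair shows a bond order of 0.69 for H9-C2 and a bond order of 0.19 for O9-H9.

Next come the two carbon-carbon bonds. The geometry shows C7-C6 measuring 2.05 Å and C6-C4 measuring 2.54 Å. On the breaking one: the forecast of 2.15 Å for C7-C6 came out 0.10 Å too long, which counts as a hit. Their bond orders can be set side by side with those of the hydrogen's bonds: the bond order of C6-C4 at the transition state, 0.30, is smaller than that of H9-C2, 0.69, and the bond order of O9-H9 at the transition state, 0.19, is smaller than that of C7-C6, 0.50.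

How far has each bond come? For the hydrogen, H9-C2 stands at 72% of its change in bond order at the transition state, and O9-H9 stands at 78% of its change in bond order. For the carbon skeleton, C7-C6 stands at 48% of its change in bond order, and C6-C4 stands at 31% of its change in bond order. Across the four, on average the four forming and breaking bonds stand at 57% of their change in bond order, and the analysis assigns a synchronicity of 0.79 at the transition state. As to where the saddle point lies between the two sides: the blind forecast that the transition state would be central holds: this is a central transition state.

The energies come after the geometry. For the balance of the two sides the data set has a reaction energy that comes to -21.5 kcal/mol. The back reaction faces a reverse barrier of 91.0 kcal/mol above the separate products. In the forward direction the calculation gives a 69.5 kcal/mol barrier above the separate reactants. The blind forecast of 48.0 kcal/mol for the barrier came out 21.5 kcal/mol too low. A second calculation, at the more reliable ωB97M-V/def2-TZVP//B3LYP-D3(BJ)/def2-SVP and with each molecule at its lowest located minimum, gives this step a forward barrier of 83.8 kcal/mol.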